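Student: What does it do to the barrier if the methyl group on the diene is swapped for a chlorine?

Tutor: Start with what the drawings show. In the methyl member the diene is `C[C:2]1=[CH:6]C[CH:1]=[CH:3]1`, in the chloro member it is `Cl[C:2]1=[CH:6]C[CH:1]=[CH:3]1`, and both meet the same aldehyde, `FC(F)(F)[CH:7]=[O:4]`. The whole reaction of the methyl member is `C[C:2]1=[CH:6]C[CH:1]=[CH:3]1.FC(F)(F)[CH:7]=[O:4]>>C[C:2]1=[CH:3][C@H:1]2C[C@@H:6]1[O:4][C@H:7]2C(F)(F)F`. The ends of the diene are C1 and C6. C1-C7 forms to the carbonyl carbon, and C6-O4 forms to the carbonyl oxygen. The varied group sits on C2. That atom gets no new bond itself, but it is the direct neighbour of C6. The trifluoromethyl group sits on C7, an atom that does get a new bond.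

A forecaster who saw only these structures reasoned as follows. The forecaster thought that the trifluoromethyl group would leave the aldehyde hungry for electrons, so that the diene's ability to supply them should decide the barrier. It reasoned that a methyl group on C2 would push electron density toward the diene ends, toward C6 above all. Chlorine was expected to pull density away through its inductive effect, which should hurt the contact between C6 and oxygen. The forecaster judged the two groups alike in size and expected no difference from that side. It therefore expected the methyl member to have the lower barrier, by a moderate margin.

A word on conventions: unless something else is named, an energy here is an electronic energy at ωB97M-V/def2-TZVP on geometries from B3LYP-D3(BJ)/def2-SVP in the gas phase, and a barrier is counted from the separated molecules. On the order of the two members, the blind forecast that the methyl member would have the lower barrier holds: the barrier in electronic energy above the separated molecules at ωB97M-V/def2-TZVP//B3LYP-D3(BJ)/def2-SVP in the gas phase for the methyl member, 10.0 kcal/mol, is lower than that for the chloro member, 12.4 kcal/mol. From one member to the other, the barrier in electronic energy above the separated molecules at ωB97M-V/def2-TZVP//B3LYP-D3(BJ)/def2-SVP in the gas phase of the chloro member lies 2.4 kcal/mol above that of the methyl member. The blind forecast of 2.0 kcal/mol for the gap by which the methyl member would lie below the other, both barriers taken in electronic energy above the separated molecules at ωB97M-V/def2-TZVP//B3LYP-D3(BJ)/def2-SVP in the gas phase, came out 0.4 kcal/mol too small, which counts as a hit.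

Now look at each saddle point. The reacting atoms form a ring of six atoms there, endo in both members. For what comes next, by bond order is meant the Wiberg bond order in the IAO basis, at B3LYP-D3(BJ)/def2-SVP. The group stands beside C6. The bond to ask about is C6-O4. The optimised structure has lengths of 1.95 Å for C1-C7 and 2.17 Å for C6-O4 at the transition state of the methyl member, and C1-C7 is further along than C6-O4 at the transition state of the methyl member. With chlorine in place we find lengths of 1.96 Å for C1-C7 and 2.14 Å for C6-O4 at the transition state of the chloro member, and at the transition state of the chloro member, C1-C7 is further along than C6-O4. Set side by side, the two members are about the same in the C1-C7 distance, the mean share of their change in bond order that the two forming bonds have made and the synchronicity, all at the transition state. As for the place along the path, the transition state is central in both members.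

Where does the step end? In the calculation, the reaction energy in electronic energy between the separate, relaxed molecules of the two sides at ωB97M-V/def2-TZVP//B3LYP-D3(BJ)/def2-SVP in the gas phase for the methyl member, -21.2 kcal/mol, is lower than that for the chloro member, -19.7 kcal/mol.

One check remains, at the level of the geometries themselves: the barrier in electronic energy above the separated molecules at B3LYP-D3(BJ)/def2-SVP in the gas phase for the chloro member, 8.1 kcal/mol, is higher than that for the methyl member, 5.5 kcal/mol.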